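`CC(C)(C)[N:7]=[N+:4]=[N-:9].CN(C)[CH:5]=[CH2:6]`

On the azide, a tert-butyl group sits on N7, while N9, at the open end of the chain N7, N4, N9, carries no substituent. N4, the middle atom of that chain, bears the formal positive charge and N9 the formal negative charge. On the alkene, C5 carries the dimethylamino group, and C6 is a methylene end with two hydrogens. The step as drawn is `CC(C)(C)[N:7]=[N+:4]=[N-:9].CN(C)[CH:5]=[CH2:6]>>CN(C)[C@H:5]1[N:7](C(C)(C)C)[N:4]=[N:9][CH2:6]1`. The step drawn here, read from left to right, is a 1,3-dipolar cycloaddition of an azide to an alkene.

The drawing joins the two atoms that carry the groups, N7 and C5, to one another, and the two atoms without groups, N9 and C6, to one another. In the product, a ring of five atoms runs C5, N7, N4, N9, C6 and back to C5, with a double bond between N4 and N9. The tert-butyl group on N7 and the dimethylamino group on C5 now stand on neighbouring ring atoms. Two bonds form, N7-C5 and N9-C6. In the drawing, C5-C6 drops to a single bond, and N7-N4 drops to a single bond. The formal charges of the azide are gone from the product. What the drawing leaves open is the height of the path, the place of the transition state on it and the sequence of the two new bonds.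

What follows is electronic energy at B3LYP-D3(BJ)/def2-SVP in the gas phase, with each barrier counted from the complex of the two partners, wherever nothing else is named. Bond orders are Wiberg bond orders in the IAO basis. The pairs of atoms to look at along the path are N7 with C5 and N9 with C6: the point at 1% of the stretch of the path in which the bonds change has an electronic energy at B3LYP-D3(BJ)/def2-SVP in the gas phase of 7.6 kcal/mol above the complex of the two partners, with 2.70 Å for N7-C5 (bond order 0.04), 2.55 Å for N9-C6 (0.07).

Where does the transition state lie? 33% of the stretch of the path in which the bonds change lies before the transition state. The two forming bonds have made 35% of their change in bond order at the transition state, on average: by that measure (under 40% early, over 60% late) it is early; where it lies on the way, in per cent of the stretch, is another measure. How high is that transition state? In the calculation the climb comes out as a 15.8 kcal/mol barrier above the complex of the two partners, in electronic energy at B3LYP-D3(BJ)/def2-SVP in the gas phase. Beside it stands a 20.5 kcal/mol barrier above the complex of the two partners, in electronic energy at ωB97M-V/def2-TZVP//B3LYP-D3(BJ)/def2-SVP in the gas phase.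

Do N7-C5 and N9-C6 change together or one after the other? Along the path N9-C6 changes before N7-C5. At which place on the path does each new bond reach its midpoint? N9-C6 is half changed at 33% of the stretch of the path in which the bonds change, and N7-C5 is half changed at 67% of that stretch. The path runs in one stage.

The atoms N7, C5, N9 and C6 come up once again: the point at 74% of the stretch of the path in which the bonds change has an electronic energy at B3LYP-D3(BJ)/def2-SVP in the gas phase of 5.0 kcal/mol above the complex of the two partners, with 1.98 Å for N7-C5 (bond order 0.52), 1.50 Å for N9-C6 (0.95).

At 74% of that stretch the path is not yet at its end: the energy there lies 21.0 kcal/mol above the minimum at the product end of the path. The calculation assigns the step a reaction energy of -16.0 kcal/mol between the minima at the two ends of the path, in electronic energy at B3LYP-D3(BJ)/def2-SVP in the gas phase.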